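`Fc1cc(F)cc(CC[S@H+:1][SiH2-:5])c1>>Fc1cc(F)cc(CC[S:1][SiH3:5])c1`

`COc1cccc(CC[S@@H+:1][SiH2-:5])c1>>COc1cccc(CC[S:1][SiH3:5])c1`

The pair shown is made of two reactions of a single class: each time, from left to right as drawn, a shift of a hydrogen from sulfur to silicon in the Lewis adduct of a silylene with a single thiol molecule, the second half of the insertion into the S-H bond, computed in the gas phase.

The 3,5-difluorophenyl member and the 3-methoxyphenyl member share one skeleton: a benzene ring carrying a two-carbon chain, whose terminal methylene is bonded to sulfur S1, with S1 bonded in turn to silicon Si5. On the left-hand side of each reaction, S1 carries a formal positive charge and holds H1, while Si5 carries a formal negative charge and two hydrogens of its own. On the right-hand side, S1 and Si5 are formally neutral, S1 bears no hydrogen, and Si5 bears three hydrogens, the former H1 among them. In both members the Si5-H1 bond forms and the S1-H1 bond breaks. The members differ in the substituents of the ring. The 3,5-difluorophenyl member has a fluorine atom on each of the two ring carbons meta to the chain, and the 3-methoxyphenyl member has a methoxy group on one such carbon and a hydrogen on the other. These groups stand neither on S1 or Si5 nor on an atom next to either. Four carbon atoms lie between S1 and each substituted ring carbon, on the left-hand and the right-hand side alike.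

A difference of 1.0 kcal/mol or less is too close to call; above that, the lower reaction energy is the more negative or less positive one; structures are not part of the comparison: reactants and products are those of B3LYP-D3(BJ)/def2-SVP, and so are the harmonic frequencies; right-hand side less left-hand side, taken between the reactant and the product, each at its lowest located minimum: that is either member's reaction energy; neither the level nor the medium changes: each number is a reaction energy at B3LYP-D3(BJ)/def2-SVP in the gas phase; the zero-point-corrected energy of a molecule is its electronic energy together with what its harmonic vibrations hold at absolute zero.

For the reaction energy in electronic energy the calculation returns -42.8 kcal/mol for the 3,5-difluorophenyl member and -43.9 kcal/mol for the 3-methoxyphenyl member: a difference of 1.1 kcal/mol, and the 3-methoxyphenyl member lies lower.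

The 3,5-difluorophenyl member's reaction energy in the zero-point-corrected energy amounts to -41.9 kcal/mol, the 3-methoxyphenyl member's to -42.9 kcal/mol, 1.0 kcal/mol from each other: no lower member is named.

Run the 3-methoxyphenyl member's reaction forwards and the 3,5-difluorophenyl member's backwards, on paper: the energy of that exchange is the 3-methoxyphenyl member's reaction energy less the 3,5-difluorophenyl member's.

The shifts from electronic energy to the zero-point-corrected energy are +0.9 kcal/mol (the 3,5-difluorophenyl member) and +1.0 kcal/mol (the 3-methoxyphenyl member); the difference between the two changes by 0.1 kcal/mol, from -1.1 kcal/mol to -1.0 kcal/mol.

Within the class (123 counted pairs from 117 reactions), a pair's difference changes by a median of 0.1 kcal/mol, against 0.8 kcal/mol for a reaction energy alone, both as sizes; in eight pairs out of ten the change is 0.2 kcal/mol or less; ranking is possible in electronic energy for 60 pairs: in the zero-point-corrected energy the ranking comes out the same in 54, opposite in none, too close to call in 6; this pair was itself counted for the class.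

For one more pair from the class, no correction is applied: the difference in electronic energy is taken over in the zero-point-corrected energy, and eight times out of ten that misses by 0.2 kcal/mol or less; of the 60 ranked pairs the ranking survives in 54; one reaction energy alone shifts by 0.8 kcal/mol in the median, at least double the 0.1 kcal/mol of a difference; agreement between the two settings is counted; the accuracy of the harmonic treatment is a separate matter.

The rule, applied to this pair, misses by 0.1 kcal/mol, within the 0.2 kcal/mol allowed; the ranking that can be given in electronic energy, with the 3-methoxyphenyl member lower, is too close to call in the zero-point-corrected energy.

How often such an estimate holds was counted on some computed cases of the class; for further cases it may hold less often.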